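Notes to self on this step. Start with the groups in the drawing, `C[C:4](C)=[S+:2][O-:6].c1cncc([C:1]#[CH:7])c1>>C[C:4]1(C)[S:2][O:6][C:1](c2cccnc2)=[CH:7]1`: two methyl groups sit on C4, which is double-bonded to S2, and S2 carries the formal plus charge while its neighbour O6 carries the formal minus. On the other partner, C1 bears a pyridyl group, attached through a ring carbon that has one ring carbon between it and the nitrogen. C7, at the other end of the triple bond, bears one hydrogen and nothing else.

One partner offers a chain of three atoms, with C4 and O6 at its two ends. The other offers two carbons joined by a triple bond. Each end of the chain needs one alkyne carbon, and there are two ways to pair them. The drawing takes one of the two: O6 goes to C1, the carbon with the pyridyl group, and C4 goes to C7, the carbon with the hydrogen.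

So C4-C7 forms and O6-C1 forms in the same step, and these are the two new bonds. Nothing is drawn as breaking: C4-S2 drops to a single bond, C7-C1 drops to a double bond, and S2-O6 is drawn single on both sides.

Now walk round the product: C4, S2, O6, C1, C7 and back to C4, a five-membered ring. C4 holds its two methyl groups plus S2 and C7, all by single bonds. The double bond between C1 and C7 belongs to the ring, the pyridyl group stays on C1 and the hydrogen stays on C7. The drawn product carries no formal charge.

At the saddle point, the reacting atoms form a ring of five atoms. How high is that saddle point?

No structure was relaxed in a solvent: each number there rests on single points at the gas-phase geometries and is set against the gas phase; energies are electronic, at B3LYP-D3(BJ)/def2-SVP, the barrier counted from the complex of the two partners; 0.5 kcal/mol or less counts as about the same.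

For closing C4-C7 and O6-C1, the calculation finds a barrier of 21.3 kcal/mol in the gas phase.

For acetonitrile, the conductor-like model raises the barrier by 1.3 kcal/mol; SMD raises it by 0.8 kcal/mol.

For toluene, the conductor-like model raises the barrier by 0.7 kcal/mol; SMD raises it by 0.2 kcal/mol: the second counts as about the same as in the gas phase.

In the conductor-like model the barrier comes out 0.6 kcal/mol higher in acetonitrile than in toluene.

Charges are IAO charges.

The labelled atoms are C4 with its two methyl groups, S2, O6, C1 with its pyridyl group and C7 with its hydrogen; at them C4-C7 and O6-C1 form, C4-S2 drops to a single bond, C7-C1 drops to a double bond, and S2-O6 is drawn single on both sides.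

The labelled atoms bear 0.31 e less charge, whatever its sign, at the transition state than at the reactant end of the path.

Take 100 steps computed alike whose labelled atoms bear over 0.10 e less charge, signs aside, at the transition state: acetonitrile in the conductor-like model lowers the barrier in 31 of them, leaves it about the same in 35 and raises it in 34; this step is among the 34 with the higher barrier; in SMD acetonitrile raises this step's barrier. The def2-SVP basis is too small for the bonds of oxidised sulfur. On the same geometries the more reliable ωB97M-V/def2-TZVP gives this step a gas-phase barrier of 28.7 kcal/mol.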